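How much does the barrier of this step change when I switch the level of theory?

Let us begin with the bonds that have to be made and broken in `c1ccc(S[C:8]([CH:4]=[CH2:1])=[CH2:2])cc1.FC(F)[CH:6]=[O:3]>>FC(F)[C@@H:6]1[CH2:2][C:8](Sc2ccccc2)=[CH:4][CH2:1][O:3]1`. C2-C6 forms between the methylene end C2 and the aldehyde carbon C6, and C1-O3 closes between the other diene end C1 and the aldehyde oxygen O3. C6-O3 drops to a single bond, C2-C8 drops to a single bond and C4-C1 drops to a single bond, while C8-C4 rises to a double bond. The product ring holds six atoms, O3, C1, C4, C8, C2 and C6, with the phenylthio group on C8 and the difluoromethyl group on C6.

As drawn, from left to right, this step is a hetero-Diels-Alder reaction of a diene with a heterodienophile.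

Now to your question. At the saddle point the reacting atoms form a ring of six atoms, and the shape is endo, with difluoromethyl as the reference group. That saddle point and the minima on both sides were optimised at B3LYP-D3(BJ)/def2-SVP in the gas phase; every other level here is a single point on those same structures. Three things are open. How high is the barrier at the geometry's own level? What do the other levels give? And how far is each of those from the first value?

Unless something else is named, an energy here is an electronic energy at B3LYP-D3(BJ)/def2-SVP in the gas phase and a barrier is counted from the separated molecules. The calculation finds a barrier of 8.1 kcal/mol above the separated molecules, in electronic energy at B3LYP-D3(BJ)/def2-SVP in the gas phase. Take the single points one basis set after another, and then the level with another functional. The first single point yields a barrier of 7.4 kcal/mol above the separated molecules, in electronic energy at B3LYP-D3(BJ)/6-31G(d)//B3LYP-D3(BJ)/def2-SVP in the gas phase. The second brings a barrier of 12.8 kcal/mol above the separated molecules, in electronic energy at B3LYP-D3(BJ)/def2-TZVP//B3LYP-D3(BJ)/def2-SVP in the gas phase. The third comes to a barrier of 11.2 kcal/mol above the separated molecules, in electronic energy at M06-2X/6-31G(d)//B3LYP-D3(BJ)/def2-SVP in the gas phase.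

The same four levels also tell us where the product lies. Starting again from the geometry's own level, the step has a -35.6 kcal/mol reaction energy between the separate, relaxed molecules of the two sides, in electronic energy at B3LYP-D3(BJ)/def2-SVP in the gas phase. The first single point yields a -35.6 kcal/mol reaction energy between the separate, relaxed molecules of the two sides, in electronic energy at B3LYP-D3(BJ)/6-31G(d)//B3LYP-D3(BJ)/def2-SVP in the gas phase. The second brings a -28.4 kcal/mol reaction energy between the separate, relaxed molecules of the two sides, in electronic energy at B3LYP-D3(BJ)/def2-TZVP//B3LYP-D3(BJ)/def2-SVP in the gas phase. The third comes to a -42.3 kcal/mol reaction energy between the separate, relaxed molecules of the two sides, in electronic energy at M06-2X/6-31G(d)//B3LYP-D3(BJ)/def2-SVP in the gas phase.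

Now set each single-point barrier beside the value at the geometry's own level, in the same sequence. In electronic energy in the gas phase, the change from B3LYP-D3(BJ)/def2-SVP to B3LYP-D3(BJ)/6-31G(d)//B3LYP-D3(BJ)/def2-SVP moves the barrier, counted from the separated molecules, by 0.7 kcal/mol: the two values count as about the same. For the second single point, in electronic energy in the gas phase, the change from B3LYP-D3(BJ)/def2-SVP to B3LYP-D3(BJ)/def2-TZVP//B3LYP-D3(BJ)/def2-SVP raises the barrier, counted from the separated molecules, by 4.7 kcal/mol. For the third, in electronic energy in the gas phase, the change from B3LYP-D3(BJ)/def2-SVP to M06-2X/6-31G(d)//B3LYP-D3(BJ)/def2-SVP raises the barrier, counted from the separated molecules, by 3.1 kcal/mol. Outside that comparison, ωB97M-V/def2-TZVP, which benchmarks usually find more accurate, gives this step a barrier of 15.1 kcal/mol and a reaction energy of -35.7 kcal/mol on the same geometries.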